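`C[SiH:5](C)[CH2:3]/[CH:7]=[CH:6]/c1cc(F)cc(F)c1`

How high is the barrier for taking this silicon from C3 over to C6, and how far does that number differ from one level of theory to another?

Start with the bonds that have to be made and broken in `C[SiH:5](C)[CH2:3]/[CH:7]=[CH:6]/c1cc(F)cc(F)c1>>C[SiH:5](C)[C@H:6](c1cc(F)cc(F)c1)[CH:7]=[CH2:3]`: Si5-C6 forms and Si5-C3 breaks. Now walk along the chain with me. On the left, the silicon carries two methyl groups and a hydrogen and is bonded to the methylene carbon C3; C3 is joined to C7, and C7 is joined by a double bond to C6, which carries the difluorophenyl ring. On the right, the silicon is bonded to C6, which keeps the ring, and C7 is joined by a double bond to the terminal carbon C3. So C3-C7 rises to a double bond, and C7-C6 drops to a single bond. Look at the two ends of that three-carbon chain: the silicon leaves one and arrives at the other.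

As drawn, from left to right, this step is a 1,3-silyl shift of an allylsilane.

Now to the energies. The reactant, the saddle point and the product were each optimised at B3LYP-D3(BJ)/def2-SVP in the gas phase, and that is the geometry's own level. Every other level in this answer is a single point on those structures. Two things are open. How high does the saddle point stand above the reactant? And how large is the shift in that number when the level changes?

Unless something else is named, an energy here is an electronic energy at B3LYP-D3(BJ)/def2-SVP in the gas phase, and a barrier is counted from the reactant at its lowest located minimum. For this step the calculation finds a barrier of 47.5 kcal/mol in electronic energy above the reactant at its lowest located minimum at B3LYP-D3(BJ)/def2-SVP in the gas phase. Beside that barrier stands a reaction energy of 5.3 kcal/mol in electronic energy between the separate, relaxed molecules of the two sides at B3LYP-D3(BJ)/def2-SVP in the gas phase.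

Begin with the basis set kept as it was. What does the step cost on those structures? Single-point energies give a barrier of 50.0 kcal/mol in electronic energy above the reactant at its lowest located minimum at B3LYP/def2-SVP//B3LYP-D3(BJ)/def2-SVP in the gas phase. For the two sides the figure is a reaction energy of 8.1 kcal/mol in electronic energy between the separate, relaxed molecules of the two sides at B3LYP/def2-SVP//B3LYP-D3(BJ)/def2-SVP in the gas phase. In electronic energy in the gas phase, the change from B3LYP-D3(BJ)/def2-SVP to B3LYP/def2-SVP//B3LYP-D3(BJ)/def2-SVP raises the barrier, counted from the reactant at its lowest located minimum, by 2.5 kcal/mol.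

Now change the basis set. What comes out for the step this time? The computed step has a barrier of 50.4 kcal/mol in electronic energy above the reactant at its lowest located minimum at B3LYP/6-31G(d)//B3LYP-D3(BJ)/def2-SVP in the gas phase. The two sides come with a reaction energy of 8.0 kcal/mol in electronic energy between the separate, relaxed molecules of the two sides at B3LYP/6-31G(d)//B3LYP-D3(BJ)/def2-SVP in the gas phase. In electronic energy in the gas phase, the change from B3LYP-D3(BJ)/def2-SVP to B3LYP/6-31G(d)//B3LYP-D3(BJ)/def2-SVP raises the barrier, counted from the reactant at its lowest located minimum, by 2.9 kcal/mol.

One more change of basis set remains. How does the step look on this last level? Here the step shows a barrier of 46.3 kcal/mol in electronic energy above the reactant at its lowest located minimum at B3LYP-D3(BJ)/def2-TZVP//B3LYP-D3(BJ)/def2-SVP in the gas phase. For the two sides there is a reaction energy of 4.9 kcal/mol in electronic energy between the separate, relaxed molecules of the two sides at B3LYP-D3(BJ)/def2-TZVP//B3LYP-D3(BJ)/def2-SVP in the gas phase. In electronic energy in the gas phase, the change from B3LYP-D3(BJ)/def2-SVP to B3LYP-D3(BJ)/def2-TZVP//B3LYP-D3(BJ)/def2-SVP lowers the barrier, counted from the reactant at its lowest located minimum, by 1.1 kcal/mol.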